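I look at the step as drawn: `C[SiH:1](C)[O:4]/[CH:9]=[CH:7]\[C:5](c1ccc([N+](=O)[O-])cc1)=[O:2]>>C[SiH:1](C)[O:2]/[C:5](c1ccc([N+](=O)[O-])cc1)=[CH:7]\[CH:9]=[O:4]`.

The forecaster's first thought was that silicon would leave O4 and attach to O2 while the double bonds of the chain moved in concert.

As drawn, from left to right, this step is a 1,5-shift of a silyl group between the two oxygens of a silyl enol ether of a 1,3-dicarbonyl compound.

I read the reactant atom by atom. Si1 carries two methyl groups and one hydrogen, and it is bonded to O4. O4 is bonded to C9. C9 is doubly bonded to C7, and C7 is joined by a single bond to C5. C5 carries the nitrophenyl ring and the carbonyl oxygen O2. In the product Si1 is bonded to O2, C5 is doubly bonded to C7, and C9 is doubly bonded to O4. So O2-Si1 forms and O4-Si1 breaks. C5-C7 rises to a double bond, and C9-O4 rises to a double bond. C7-C9 drops to a single bond, and O2-C5 drops to a single bond. That settles the drawing.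

Now I follow the forecaster toward its guesses. The forecaster pictured silicon with expanded coordination at the transition state. It reasoned that both silicon-oxygen bonds would be partial there. The forecaster argued that a closed-shell path would need no charge separation. It thought silicon would tolerate the expanded coordination readily. The forecaster concluded with a definite figure for the barrier of this neutral step.

Then come the two ends of the step. The forecaster expected the electron-poor nitrophenyl ring to favour the end with the carbonyl. It inferred that the step would be close to thermoneutral or mildly uphill. The forecaster reasoned that such a balance should give a transition state roughly symmetric in the two silicon-oxygen distances. That should place the transition state centrally. It expected both partial bonds to be stretched beyond a normal silicon-oxygen single bond with neither broken. The forecaster judged that the forming bond to O2 would be slightly longer than the breaking bond to O4. It reasoned, mistakenly, that this small difference would come from the slight climb toward the product, whereas by Hammond's postulate a climb favours a later transition state with a shorter forming bond. The forecaster assumed a definite length for each of the two bonds.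

I turn to the calculation and commit to one question at a time. Is there a true saddle point? The calculation locates it with a single imaginary frequency of 135i cm-1. Which bonds carry that motion? O2-Si1 makes up 50% of the stretching of the two forming and breaking bonds in the imaginary mode, and O4-Si1 makes up 50% of the stretching of the two forming and breaking bonds in the imaginary mode.

I begin with the bond that breaks. I see O4-Si1 at 1.73 Å at the reactant end of the path. The optimised structure then has O4-Si1 at 1.92 Å at the transition state. The forecast of 1.95 Å for O4-Si1 came out 0.03 Å too long, which counts as a hit.

Now the bond that forms. I note O2-Si1 at 1.72 Å at the product end of the path. The optimised structure has O2-Si1 at 1.95 Å at the transition state. The forecast of 2.05 Å for O2-Si1 came out 0.10 Å too long, which counts as a hit. O2-Si1 at the transition state, 1.95 Å, and O4-Si1, 1.92 Å, are about the same.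

Lengths alone leave me short of a scale, so I move to bond orders. Charges are IAO charges and bond orders are Wiberg bond orders in the IAO basis, at B3LYP-D3(BJ)/def2-SVP. The silicon bonds show a bond order of 0.44 for O2-Si1 at the transition state and a bond order of 0.45 for O4-Si1. Along the chain I find a bond order of 1.31 for C5-C7 and a bond order of 1.43 for C9-O4. Beside them stand a bond order of 1.40 for O2-C5 and a bond order of 1.40 for C7-C9.

Next I set the silicon bonds on the path from one end to the other. O2-Si1 stands at 60% of its change in bond order. O4-Si1 stands at 36% of its change in bond order. On average the two forming and breaking bonds stand at 48% of their change in bond order. The blind forecast that the transition state would be central holds: the transition state is central.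

The energy remains. Unless something else is named, an energy here is an electronic energy at PBE0-D3(BJ)/def2-TZVP on geometries from B3LYP-D3(BJ)/def2-SVP in the gas phase, and a barrier is counted from the reactant at its lowest located minimum. For the two ends of the step, the computed value is a 0.4 kcal/mol reaction energy in electronic energy between the separate, relaxed molecules of the two sides at PBE0-D3(BJ)/def2-TZVP//B3LYP-D3(BJ)/def2-SVP in the gas phase.

One number is still open: the height of the climb. The barrier in electronic energy above the reactant at its lowest located minimum in the gas phase, always with the saddle point and the minima on both sides as optimised at B3LYP-D3(BJ)/def2-SVP, comes to 8.0 kcal/mol at B3LYP-D3(BJ)/def2-SVP, 8.7 kcal/mol at B3LYP-D3(BJ)/def2-TZVP, 9.4 kcal/mol at M06-2X/def2-TZVP, 10.1 kcal/mol at ωB97X-D/6-311+G(d,p) and 7.0 kcal/mol at PBE0-D3(BJ)/def2-TZVP. The blind forecast of 27.0 kcal/mol for the barrier in electronic energy above the reactant at its lowest located minimum at PBE0-D3(BJ)/def2-TZVP//B3LYP-D3(BJ)/def2-SVP in the gas phase came out 20.0 kcal/mol too high.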